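`C1CC1[N+:6](=[CH2:7])[O-:2].CO[C:1](C)=[CH2:3]`

Notes for later. Two bonds to make, C7-C3 and O2-C1, in this step: `C1CC1[N+:6](=[CH2:7])[O-:2].CO[C:1](C)=[CH2:3]>>CO[C@:1]1(C)[O:2][N:6](C2CC2)[CH2:7][CH2:3]1`

The step drawn here, read from left to right, is a 1,3-dipolar cycloaddition of a nitrone to an alkene.

Reading the drawing, atom by atom. C7 is the methylene end of the nitrone and sits on N6, which also carries O2 and the cyclopropyl group. N6 has the formal plus charge and O2 the formal minus. C3 is the methylene end of the alkene, and C1, its other carbon, bears the methoxy group and the methyl group. No bond breaks in the drawing. C7-N6 drops to a single bond, and C3-C1 drops to a single bond. In the product O2, N6, C7, C3 and C1 make a five-membered ring, the cyclopropyl group stays on N6, and the formal charges are gone.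

The saddle point and the minima on both sides were optimised at B3LYP-D3(BJ)/def2-SVP, and every other level here is a single point on those structures. At the saddle point the reacting atoms form a ring of five atoms, and the transition state is endo, with the methyl group on C1 as reference group.

Open questions: how high is this barrier at each level, what does the reaction energy come to, and how far does each barrier sit from the value at the level of the geometry?

For the convention, what follows is electronic energy at B3LYP-D3(BJ)/def2-SVP in the gas phase, with each barrier counted from the separated molecules, wherever nothing else is named. The calculation starts from a 12.7 kcal/mol barrier at B3LYP-D3(BJ)/def2-SVP in the gas phase, in electronic energy, above the separated molecules. The next single point keeps the functional and swaps the basis set, and it comes to a 16.9 kcal/mol barrier at B3LYP-D3(BJ)/def2-TZVP//B3LYP-D3(BJ)/def2-SVP in the gas phase, in electronic energy, above the separated molecules. Swapping the functional and keeping the basis set brings a 12.4 kcal/mol barrier at PBE0-D3(BJ)/def2-SVP//B3LYP-D3(BJ)/def2-SVP in the gas phase, in electronic energy, above the separated molecules. With functional and basis set both swapped, the entry is a 17.2 kcal/mol barrier at ωB97X-D/6-311+G(d,p)//B3LYP-D3(BJ)/def2-SVP in the gas phase, in electronic energy, above the separated molecules.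

Now the far end of the path, the closed product against the two starting molecules. Here the starting entry is a -34.1 kcal/mol reaction energy at B3LYP-D3(BJ)/def2-SVP in the gas phase, in electronic energy, between the separate, relaxed molecules of the two sides. The basis set swap brings a -27.0 kcal/mol reaction energy at B3LYP-D3(BJ)/def2-TZVP//B3LYP-D3(BJ)/def2-SVP in the gas phase, in electronic energy, between the separate, relaxed molecules of the two sides. The functional swap brings a -41.2 kcal/mol reaction energy at PBE0-D3(BJ)/def2-SVP//B3LYP-D3(BJ)/def2-SVP in the gas phase, in electronic energy, between the separate, relaxed molecules of the two sides. Swapping both brings a -36.6 kcal/mol reaction energy at ωB97X-D/6-311+G(d,p)//B3LYP-D3(BJ)/def2-SVP in the gas phase, in electronic energy, between the separate, relaxed molecules of the two sides.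

Back to the barrier, for the shifts, in the same sequence. Basis set swap: going from B3LYP-D3(BJ)/def2-SVP to B3LYP-D3(BJ)/def2-TZVP//B3LYP-D3(BJ)/def2-SVP, in electronic energy in the gas phase, raises the barrier, counted from the separated molecules, by 4.2 kcal/mol. Functional swap: going from B3LYP-D3(BJ)/def2-SVP to PBE0-D3(BJ)/def2-SVP//B3LYP-D3(BJ)/def2-SVP, in electronic energy in the gas phase, moves the barrier, counted from the separated molecules, by 0.3 kcal/mol: the two values count as about the same. Both swapped: going from B3LYP-D3(BJ)/def2-SVP to ωB97X-D/6-311+G(d,p)//B3LYP-D3(BJ)/def2-SVP, in electronic energy in the gas phase, raises the barrier, counted from the separated molecules, by 4.5 kcal/mol.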